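In `COC(=O)[c:5]1c(=O)o[cH:6][cH:7][cH:2]1.FC(F)(F)C(F)(F)[CH:9]=[CH2:1]>>COC(=O)[C@@:5]12C(=O)O[C@@H:6]([CH:7]=[CH:2]1)[C@H:9](C(F)(F)C(F)(F)F)[CH2:1]2`, the ester group sits on C5, the ring atom bonded to the ring carbonyl carbon, while C6 bears one hydrogen and is bonded to the ring oxygen. C2 and C7 link C5 to C6, and each bears one hydrogen. On the alkene, C9 carries the pentafluoroethyl group and one hydrogen, and C1 is a methylene end.

As drawn, from left to right, this step is a Diels-Alder reaction of a 2-pyrone with an alkene.

Which atoms of the two molecules meet? The ends of the alkene meet the ends of the four-carbon stretch C5, C2, C7, C6. C5-C1 forms, joining the carbon with the ester group to the methylene end. C6-C9 forms, joining the carbon on the ring oxygen to the carbon with the pentafluoroethyl group.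

What becomes of the bonds already present between these atoms? C5-C2 drops to a single bond, and so does C7-C6. C1-C9 drops to a single bond as well. C2-C7 rises to a double bond.

What is new in the product? A six-membered carbon ring runs through C5, C1, C9, C6, C7 and C2, and the ring carbonyl carbon and ring oxygen now form a bridge from C5 to C6. C5 bears four carbons: the ester carbon, the ring carbonyl carbon, C2 and C1. C6 bears the ring oxygen, C7, C9 and its hydrogen. C9 bears the pentafluoroethyl group, C6, C1 and its hydrogen.

Electronic energies in the gas phase, barriers from the separated molecules; both levels on geometries from B3LYP-D3(BJ)/def2-SVP. The barrier of this step: 13.8 kcal/mol at B3LYP-D3(BJ)/def2-SVP; 20.3 kcal/mol at B3LYP-D3(BJ)/def2-TZVP; the move, +6.5 kcal/mol. Over 180 steps of the class, computed alike, that change has a median of +4.8 kcal/mol; its middle eight tenths run from +4.0 kcal/mol to +6.1 kcal/mol: this step lies over the upper end of that span. An estimate for a next step of the class computed alike: its barrier at B3LYP-D3(BJ)/def2-SVP and the class's median on top, 1.3 kcal/mol either way, for the barrier at B3LYP-D3(BJ)/def2-TZVP; eight of ten or more of the counted steps bear that out. Taken as it is, this step's barrier at B3LYP-D3(BJ)/def2-SVP misses the one at B3LYP-D3(BJ)/def2-TZVP by 6.5 kcal/mol; with the median added it reads 18.6 kcal/mol and misses by 1.7 kcal/mol: outside the allowance. The 180 steps counted include this step.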